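Around the reacting atoms of `C[C:4](=O)[C@@H:5](O)/[CH:2]=[CH:9]\N>>C[C:4](=O)[C@@H:9](N)/[CH:2]=[CH:5]/O` the drawing shows a hydroxyl group on C5, an amino group on C9 and a ketone carbonyl at C4. A carbon-carbon bond forms, a carbon-carbon bond breaks, a carbon-carbon single bond becomes a double bond and a carbon-carbon double bond becomes a single bond: this step and the other members of its class, steps that start from one molecule, taken from two public data sets and computed anew, share this pattern of bonds. For the class it counts which bonds change and which of them share an atom, nothing else in the molecule; no member has more than 10 non-hydrogen atoms.

What is the reactant? It is an open chain with one double bond and one ketone. C4 carries the methyl group and the carbonyl oxygen, and it is bonded to C5. C5 is a stereocentre: besides C4 and its hydroxyl group it holds one hydrogen and C2. C2 and C9 each hold one hydrogen and share the double bond, and C5 and the amino group stand cis across it.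

Which bonds change? C5-C4 breaks and C4-C9 forms. C5-C2 rises to a double bond, and C2-C9 drops to a single bond. At the saddle point C4, C5, C2 and C9 form a ring of four atoms.

What is new in the product? C9 is now the stereocentre, bearing the acetyl group, the amino group and one hydrogen. C5 bears the hydroxyl group and one hydrogen on the new double bond, with the hydroxyl group trans to C9 across it.

Measured from the minimum at the reactant end of the path, the two barriers share one level, B3LYP-D3(BJ)/def2-SVP in the gas phase, which also gave geometries and harmonic frequencies; in this class one molecule passes through the saddle point. To the electronic barrier is added the change in zero-point energy, the energy that a molecule's vibrations keep even at absolute zero. This step's barrier goes from 66.5 kcal/mol in electronic energy to 64.8 kcal/mol with zero-point energy: by -1.7 kcal/mol. 812 of this class's steps give a median correction of -2.6 kcal/mol; their middle four fifths span -3.5 kcal/mol to -1.4 kcal/mol; the step told here lies inside that range. For a further step of the class: its electronic barrier less 2.6 kcal/mol, margin 1.2 kcal/mol: enough in at least four of five counted steps. Checked on this step itself: 63.9 kcal/mol from the rule, 64.8 kcal/mol from the calculation, a distance of 0.9 kcal/mol, inside the margin.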